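The bonds to be made and broken are named by the atom labels of the reaction as drawn: `CC(=O)[N-:6][N+:8](C)=[CH2:9].COC(=O)[CH:2]=[CH2:4]>>COC(=O)[C@@H:2]1[N:6](C(C)=O)[N:8](C)[CH2:9][CH2:4]1`. As drawn, from left to right, this step is a 1,3-dipolar cycloaddition of an azomethine imine to an alkene.

The left side holds two molecules. One, `[CH2:9]=[N+:8](C)[N-:6]C(C)=O`, is the azomethine imine: N8 carries a formal positive charge and is double-bonded to the methylene carbon C9, and the neighbouring N6 carries a formal negative charge. The other, `[CH2:4]=[CH:2]C(=O)OC`, is methyl acrylate, with its carbon-carbon double bond between C2 and C4. The right side holds one molecule, `COC(=O)[C@H:2]1[CH2:4][CH2:9][N:8](C)[N:6]1C(C)=O`, a saturated five-membered ring with two adjacent nitrogen atoms. Two bonds form: C9-C4 joins the methylene end of the imine to the methylene end of the alkene, and N6-C2 joins the negatively charged nitrogen to the other alkene carbon. C9-N8 drops to a single bond, and C4-C2 drops to a single bond. Both formal charges are gone on the right side, with N6 and N8 neutral. At the reacting atoms, C2 carries the methyl ester group and one hydrogen, C4 and C9 each carry two hydrogens, and N6 carries the acetyl group. N8, which forms no new bond, carries a methyl group. C2 is a stereocentre in the product, and the drawing gives it one configuration.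

Energies, geometries and harmonic frequencies alike come from B3LYP-D3(BJ)/def2-SVP, gas phase; for both reaction energies the reactant side's energy is taken off the product side's: a difference between the separate, relaxed molecules of the two sides; throughout this class two molecules become one; each species counts as an ideal gas at 1 atm, 298.15 K. This step's reaction energy: -47.7 kcal/mol in electronic energy, -29.6 kcal/mol in free energy; the correction is +18.1 kcal/mol. Two molecules end as one, so free motion has turned into vibration: the entropy term alone comes to +14.4 kcal/mol; beside the entropy term stands +3.7 kcal/mol of zero-point energy and thermal enthalpy. For the 22,021 computed steps of whatever class in which two molecules become one, the largest with 28 non-hydrogen atoms, +18.1 kcal/mol is the median correction, and from +16.1 kcal/mol to +19.7 kcal/mol lie four in five; so a step of no known class is estimated by its electronic reaction energy plus 18.1 kcal/mol, with 2.0 kcal/mol as the margin. The margin is too narrow for some kinds of joining, though, whose correction is only about 15 kcal/mol. +18.7 kcal/mol is the median correction of 238 counted steps of this one class; four in five of them lie from +17.7 kcal/mol to +19.7 kcal/mol; this step lies inside that range. The finer rule puts the reaction energy in free energy of a further step of the class at its electronic reaction energy plus 18.7 kcal/mol, margin 1.0 kcal/mol (how far that range reaches from its median); it is the correction's spread that the margin measures: how accurate the reaction energy is at this level is another matter. For this step the coarser estimate, -29.6 kcal/mol, meets the computed value to the tenth. By the class's median, -47.7 kcal/mol plus 18.7 kcal/mol, the estimate for this step is -29.0 kcal/mol: a gap of 0.6 kcal/mol to the computed -29.6 kcal/mol, inside the class's margin of 1.0 kcal/mol; here the coarser rule comes nearer.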